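A: Take the groups on the reacting atoms in `Oc1nc2c(c(c(CC)cc2)C[N:1](CC(=O)O)C)nc1O.C[CH2:4][Br:7]>>CCc1ccc2nc(O)c(O)nc2c1C[N@+:1](C)(CC(=O)O)[CH2:4]C.[Br-:7]`. N1 carries a methyl group, a methylene bearing the carboxylic acid and a methylene joined to the ring, and the ring carbon next to that methylene bears an ethyl group. C4 carries a methyl group and Br7.

B: And what changes?

A: N1-C4 forms and C4-Br7 breaks.

A: The step is a substitution of halide by a tertiary amine.

B: What should set the barrier, seen from the structures alone?

A: The forecaster reasoned that charge had to separate from two neutral partners with only the ion pair's own attraction to stabilise it. It expected the groups around N1 and the methyl group on C4 to hinder the attack, and it thought the acid arm would weaken the nitrogen as a nucleophile by induction. It expected the acid hydroxyl to turn toward the departing bromide and ease the growing negative charge. The forecaster expected the joining of two molecules into one to add a further cost in free energy.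

B: And the shape at the saddle point?

A: The forecaster pictured a late transition state. It reasoned that C4-Br7 would have to stretch before the ionic attraction paid off, and it expected N1-C4 to be fairly well formed but clearly longer than the final bond.

B: Then the saddle point itself.

A: GFN2-xTB supplied the Wiberg bond orders and the charges. The optimised structure has 2.12 Å for N1-C4 and 2.51 Å for C4-Br7 at the saddle point. For comparison, the computation returns C4-Br7 of length 1.97 Å in the path's first minimum and an N1-C4 distance of 1.52 Å at the path's product end. The blind guess of 2.00 Å for N1-C4 at the transition state ended up 0.12 Å too short. For the other bond, the guess of 2.60 Å for C4-Br7 lay 0.09 Å too long.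

B: How far has each bond changed?

A: The saddle point has N1-C4 with a bond order of 0.28 and C4-Br7 with a bond order of 0.56. That puts the transition state earlier than the forecaster pictured.

B: Which partner gives electrons?

A: The substrate has given up charge at the transition state, and the bromoethane has taken up charge at the transition state.

B: How high is the barrier?

A: OrbMol v2 (a neural network potential) supplied both geometries and energies. Gas-phase free energy (298 K and 1 atm, low modes treated after Grimme) is meant, counted from the isolated molecules, if nothing else is said. The calculation arrives at a 28.2 kcal/mol barrier. The blind guess of 32.0 kcal/mol for the barrier turned out 3.8 kcal/mol too high. One starting conformer lies behind the barrier. The potential was fitted to ωB97M-V in def2-TZVPD.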